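The forecaster pictured a ring of six reacting atoms on seeing `C/C=C\C(N)CC`. It reasoned that the hydrogen of the methyl end would go to the ethyl group while that group leaves the carbon bearing the amino group.

What do the drawn structures say? In the reactant `C[CH2:9][CH:5](N)/[CH:6]=[CH:8]\[CH3:4]`, H4 is bonded to C4 and C9 is bonded to C5. In the products `N/[CH:5]=[CH:6]/[CH:8]=[CH2:4]` and `C[CH3:9]`, the former H4 is bonded to C9. So C9-H4 forms, while C4-H4 breaks and C5-C9 breaks. C4-C8 rises to a double bond, C6-C8 drops to a single bond, and C5-C6 rises to a double bond. The six reacting atoms H4, C4, C8, C6, C5 and C9 form the ring at the saddle point.

How high would the barrier be? The forecaster reasoned that expelling an alkane should be costly, because a strong bond between two carbons and a bond from carbon to hydrogen are given up for one new bond to hydrogen and one further pi bond. It thought that the amino group would soften this by feeding electron density into the developing double bond at C5 and by steadying that carbon as the ethyl group departs. The forecaster argued that the conjugated product should reward the reorganisation as well. It expected the barrier to remain high all the same, since the hydrogen would be delivered to an unactivated primary alkyl carbon.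

What would the saddle point look like? The forecaster expected C5-C9 to be clearly stretched there, and it expected the new C9-H4 contact to be long still. The forecaster judged that the transition state should be central, since the amino group would pull the reorganisation forward in a step that costs energy.

Bond orders (Wiberg, IAO basis) and IAO charges are ours, at B3LYP-D3(BJ)/def2-SVP on the geometries of the RGD1 data set. The saddle point and the energies are that set's own: electronic energies at B3LYP-D3/TZVP in the gas phase, each side as the set optimised it, each molecule on its own. The set assigned the saddle point to this reaction with a trained classifier, and it reports no path followed from it at a DFT level.

Where do the atoms of the three forming and breaking bonds stand? For the carbon that takes up the hydrogen, the optimised structure has a C9-H4 distance of 1.68 Å at the transition state. On this contact, the forecast of 1.55 Å for C9-H4 is 0.13 Å shorter than the calculated value and counts as a hit.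

What of the hydrogen's old partner? The same structure shows a C4-H4 distance of 1.22 Å, and the bond orders give C4-H4 with a bond order of 0.67 beside C9-H4 with a bond order of 0.28.

How wide is the gap between the ethyl group and the carbon with the amino group? The saddle point has a C5-C9 distance of 2.71 Å. The forecast of 2.15 Å for C5-C9 is 0.56 Å shorter than the calculated value.

How far has each bond changed? In shares of bond order, C9-H4 has made 29% of its change in bond order, and C4-H4 has made 29% of its change in bond order. For the bond between the two carbons, C5-C9 has made 72% of its change in bond order. At the transition state, C5-C9 is further along than C9-H4, and at the transition state, C5-C9 is further along than C4-H4. The measure of evenness comes out as a synchronicity of 0.67 at the transition state.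

What has become of the carbon chain between C4 and C5? The computed bond orders show C4-C8 with a bond order of 1.24 at the transition state, C6-C8 with a bond order of 1.47 and C5-C6 with a bond order of 1.40.

Where does that place the saddle point between the two sides? Over the three bonds, the three forming and breaking bonds have made 43% of their change in bond order on average. As to its position, the blind forecast that the transition state would be central holds: the transition state is central.

What does the fragmentation cost? Between reactant and products the calculation finds a 10.3 kcal/mol reaction energy. The way back has a reverse barrier of 53.0 kcal/mol above the separate products. In the forward direction the climb comes out as a 63.3 kcal/mol barrier above the reactant. Here the blind forecast of 52.0 kcal/mol for the barrier lies 11.3 kcal/mol under the calculated value.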